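Reading `C[C:6]#[N+:5][O-:7].CC1(C)CC(C)(C)[C:9]1=[S:4]>>CC1(C)CC(C)(C)[C:9]12[O:7][N:5]=[C:6](C)[S:4]2` outward from the reacting atoms, C6 carries one methyl group and is otherwise bonded only to N5, while O7 is bonded to N5 alone. C9 has two ring carbons as neighbours, each carrying two methyl groups, and those two carbons are linked to each other through a methylene group. S4 is bonded to C9 alone. The first molecule is acetonitrile oxide, a chain of C6, N5 and O7 with a positive charge on N5 and a negative charge on O7. The second is a four-membered carbon ring in which C9 carries the double-bonded sulfur. The two molecules join at both ends of the C6, N5, O7 chain: C6-S4 forms at one end and O7-C9 forms at the other. The C6-N5 triple bond becomes a double bond, and S4-C9 drops to a single bond. The product has a new five-membered ring of C9, O7, N5, C6 and S4, in which C9 bears both oxygen and sulfur and the formal charges are gone.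

As drawn, this reaction is a 1,3-dipolar cycloaddition of a nitrile oxide to a thiocarbonyl group; a card (a summary in numbers, counted over reactions of one class) of that class is counted over 34 such reactions that we have computed ourselves; they all pair a nitrile oxide with a thioaldehyde whose thioformyl group stands on a saturated carbon or an aromatic ring, or a thioketone; in all they have 11 to 21 non-hydrogen atoms. Electronic energies throughout, at ωB97M-V/def2-TZVP//B3LYP-D3(BJ)/def2-SVP in the gas phase; barriers are measured from the separated molecules. The card's barriers: median 3.5 kcal/mol; eight in ten from 1.7 kcal/mol to 5.5 kcal/mol. Estimating each member by the median of all the others gives a mean absolute error of 1.2 kcal/mol, and 79% of the members come out within two kcal/mol. For this reaction the estimate, the median of the other members, is 3.5 kcal/mol. Computed for this reaction itself, the barrier is 7.2 kcal/mol. Of the card's barriers eight in ten fill a range, and this one lies over its upper end. At 3.7 kcal/mol too low, the estimate's miss is larger than the card's mean error of 1.2 kcal/mol. At the saddle point, the card has C6-S4 between 2.35 Å and 2.49 Å in eight of ten reactions and estimates 2.43 Å; calculated: 2.39 Å; the card has O7-C9 between 2.34 Å and 2.57 Å in eight of ten reactions and estimates 2.49 Å; calculated: 2.41 Å.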